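A: The forecaster could see the structures, the bonds that change, the level and the medium, and it saw no number of the calculation. It saw this step: `[C@@H](C(O)=O)(CC(C)C)[N:7](CCC[CH2:9][Br:4])[C@H](C(=O)NC1CCCCC1)c1cnccc1>>CC(C)C[C@@H](C(O)=O)[N+:7]1([CH2:9]CCC1)[C@H](C(=O)NC1CCCCC1)c1cnccc1.[Br-:4]`.

B: What stands on the nitrogen?

A: N7 carries three carbon groups: the four-carbon chain with bromine on C9, the carbon with the carboxylic acid and the isobutyl group, and the carbon with the amide and the pyridine ring. The drawn product has a five-membered ring with a positive nitrogen, next to bromide. In kind, the step is a ring closure in which an amine drives out bromide from its own chain.

B: What did the forecaster make of that?

A: The forecaster reasoned that separated charges in the gas phase would be costly. It judged that the good leaving group and the favourable ring closure would offset this only in part.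

B: Anything else bearing on the barrier?

A: It expected the short tether to keep the entropy penalty small. The forecaster argued that the two branched carbons on N7 would withdraw electrons and weaken its nucleophilicity. Turning quaternary should cost the nitrogen energy as well. The acid hydroxyl and the amide hydrogen could reach toward the departing bromide and ease its growing negative charge.

B: And the transition state?

A: The forecaster concluded that poor support for separated charges in the gas phase would make it late. It expected C9-Br4 to be strongly stretched. The forecaster thought the ring constraint would keep N7-C9 somewhat long, but the late character should make it fairly short. The forecaster guessed one figure for the barrier and one length for each of these bonds.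

B: Now the calculation.

A: The neural network potential OrbMol v2 yielded both energies and geometries. The measure is gas-phase free energy (1 atm, 298 K, low modes after Grimme), from the starting minimum.

B: What is the barrier?

A: The computation shows a barrier that comes to 31.0 kcal/mol. The blind forecast of 24.0 kcal/mol for the barrier came out 7.0 kcal/mol too low. A single starting conformer stands behind the barrier.

B: And the energy of the products?

A: This step carries a reaction energy of 22.8 kcal/mol from start to end of the path, where the products stay together as an ion pair.

B: What do the two bonds look like at the transition state?

A: Bond orders are Wiberg's, taken from GFN2-xTB. The computed structure shows N7-C9 with a bond order of 0.37 at the saddle point and C9-Br4 with a bond order of 0.50.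

B: And the length of the new bond?

A: The geometry shows N7-C9 measuring 1.98 Å at the saddle. The forecast of 2.05 Å for N7-C9 proved 0.07 Å too long. The ring bond appears with an N7-C9 separation of 1.55 Å at the product end of the path.

B: And the bond to bromine?

A: The computed structures have C9-Br4 of length 1.95 Å at the path's start and C9-Br4 at 2.57 Å at the saddle point. The guess of 2.60 Å for C9-Br4 ended up 0.03 Å too long. The potential mimics ωB97M-V with def2-TZVPD. The reaction energy is uphill only because nothing solvates the ions in the gas phase: in a polar solvent such a ring closure runs downhill, to the ammonium salt.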